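The ring I look at is the one the reacting atoms make at the saddle point of `COC(=O)[N:4]=[N+:9]=[N-:1].C[C:8]#[C:2]CO>>COC(=O)[n:4]1[n:9][n:1][c:8](C)[c:2]1CO`: five atoms, with N4, N9 and N1 from the azide and C8 and C2 from the alkyne. On the left, the azide is an open chain. N4 bears the ester group, N9 carries the formal plus charge and N1 the formal minus charge. In the alkyne, C8 bears a methyl group and C2 a hydroxymethyl group. Comparing the two sides of the drawing, two bonds form: N4-C2 and N1-C8. These new bonds tie both molecules into one.

The step drawn here, read from left to right, is a 1,3-dipolar cycloaddition of an azide to an alkyne.

Before I plan anything around this step, I want answers to three questions. How high is the barrier? How far does that number differ from level to level? How much energy does the step give off?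

The saddle point and the minima on both sides were optimised at B3LYP-D3(BJ)/def2-SVP, and each other level is a single point on those geometries. Here the level is B3LYP-D3(BJ)/def2-SVP in the gas phase, energies are told in electronic energy and a barrier is measured from the separated molecules, save where something else is named. The geometry's own level gives a barrier of 8.1 kcal/mol at B3LYP-D3(BJ)/def2-SVP in the gas phase, in electronic energy, above the separated molecules. The first single point gives a barrier of 19.2 kcal/mol at M06-2X/def2-TZVP//B3LYP-D3(BJ)/def2-SVP in the gas phase, in electronic energy, above the separated molecules. The second comes out at a barrier of 16.3 kcal/mol at ωB97M-V/def2-TZVP//B3LYP-D3(BJ)/def2-SVP in the gas phase, in electronic energy, above the separated molecules. The third gives a barrier of 18.6 kcal/mol at ωB97X-D/def2-TZVP//B3LYP-D3(BJ)/def2-SVP in the gas phase, in electronic energy, above the separated molecules.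

Now the product side of the step, in the same sequence of levels. The geometry's own level gives a reaction energy of -70.9 kcal/mol at B3LYP-D3(BJ)/def2-SVP in the gas phase, in electronic energy, between the separate, relaxed molecules of the two sides. The first single point gives a reaction energy of -65.0 kcal/mol at M06-2X/def2-TZVP//B3LYP-D3(BJ)/def2-SVP in the gas phase, in electronic energy, between the separate, relaxed molecules of the two sides. The second gives a reaction energy of -69.0 kcal/mol at ωB97M-V/def2-TZVP//B3LYP-D3(BJ)/def2-SVP in the gas phase, in electronic energy, between the separate, relaxed molecules of the two sides. The third gives a reaction energy of -67.3 kcal/mol at ωB97X-D/def2-TZVP//B3LYP-D3(BJ)/def2-SVP in the gas phase, in electronic energy, between the separate, relaxed molecules of the two sides.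

What remains is to set each barrier beside the one from the geometry's own level. For the first single point, going from B3LYP-D3(BJ)/def2-SVP to M06-2X/def2-TZVP//B3LYP-D3(BJ)/def2-SVP, in electronic energy in the gas phase, raises the barrier, counted from the separated molecules, by 11.1 kcal/mol. For the second, going from B3LYP-D3(BJ)/def2-SVP to ωB97M-V/def2-TZVP//B3LYP-D3(BJ)/def2-SVP, in electronic energy in the gas phase, raises the barrier, counted from the separated molecules, by 8.2 kcal/mol. For the third, going from B3LYP-D3(BJ)/def2-SVP to ωB97X-D/def2-TZVP//B3LYP-D3(BJ)/def2-SVP, in electronic energy in the gas phase, raises the barrier, counted from the separated molecules, by 10.5 kcal/mol.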